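`[CH:1]#[N+:9][S-:4].COC(=O)[CH:7]=[CH2:6]`

C1-C7 and S4-C6 have to form, and C7-C6 drops to a single bond. C1-N9, drawn triple in `[CH:1]#[N+:9][S-:4]`, is drawn double in the ring of the product, where C7, C1, N9, S4 and C6 close up in that order.

A sceptic wants to know exactly what differs between the two reactions. One group does. The partner of `C#[N+][S-]` is `[CH2:6]=[CH:7]C(=O)OC` in the methoxycarbonyl member and `[CH2:6]=[CH:7]C` in the methyl member. The varied group stands on C7 itself, an atom that takes on one of the new bonds, and C6 at the other end of the double bond carries hydrogens alone.

What has to be found out? Does a change at that position touch the barrier at all, and by how much? Does it alter how far each new bond has come at the transition state? Does it shift the charge on the reacting atoms?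

The energies need a common footing: what follows is electronic energy at ωB97M-V/def2-TZVP on geometries from B3LYP-D3(BJ)/def2-SVP in the gas phase wherever nothing else is named, with each barrier counted from the separated molecules. In the calculation, from the methoxycarbonyl member to the methyl member the barrier in electronic energy above the separated molecules at ωB97M-V/def2-TZVP//B3LYP-D3(BJ)/def2-SVP in the gas phase goes up by 4.7 kcal/mol, from 5.2 kcal/mol to 9.9 kcal/mol. How far does that gap hang on the method? The method behind the geometries has barriers of its own: the barrier in electronic energy above the separated molecules at B3LYP-D3(BJ)/def2-SVP in the gas phase for the methoxycarbonyl member, 1.1 kcal/mol, is lower than that for the methyl member, 5.5 kcal/mol. And where does each step end, once the ring is closed? For the finished rings, the reaction energy in electronic energy between the separate, relaxed molecules of the two sides at ωB97M-V/def2-TZVP//B3LYP-D3(BJ)/def2-SVP in the gas phase for the methyl member, -53.2 kcal/mol, is lower than that for the methoxycarbonyl member, -51.7 kcal/mol.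

Energies alone leave the saddle point itself open, and the transition states come next. Talk of bond progress and charge has to be pinned down: the bond orders are of Wiberg's kind, in the IAO basis and the charges are IAO charges, at B3LYP-D3(BJ)/def2-SVP. The group stands on C7. The next bond to ask about is C1-C7, then S4-C6, the other new bond. How far has each come in the two members, and what charge sits on C1? The two members are about the same in the share of its change in bond order that C1-C7 has made, the share of its change in bond order that S4-C6 has made and the charge on C1, all at the transition state. Within the methoxycarbonyl member, which of the two new bonds has come further? S4-C6 and C1-C7 are about equally far along at the transition state of the methoxycarbonyl member. And where on the path does the saddle point stand? The transition state is early in both members.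

The charges remain, atom by atom, beginning with the carbon that carries the group. The charge on C7 at the transition state of the methoxycarbonyl member, -0.22 e, is more negative than that at the transition state of the methyl member, -0.14 e. At the other carbon of the old double bond, the charge on C6 at the transition state of the methyl member, -0.28 e, is more negative than that at the transition state of the methoxycarbonyl member, -0.25 e. That leaves the sulfur, the atom that is taking on the methylene end. The charge on S4 at the transition state of the methoxycarbonyl member, 0.06 e, is more positive than that at the transition state of the methyl member, 0.02 e. Does the charge on S4 go along with the barrier in this pair?

In this pair the lower barrier in electronic energy above the separated molecules at ωB97M-V/def2-TZVP//B3LYP-D3(BJ)/def2-SVP in the gas phase goes with the more positive charge on S4 at the transition state.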